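At the reactant end of the path no bond of the step has started to change, and the whole of the system is the single molecule on the left of this reaction: `CC(=O)N(C)c1ccc([CH2:6][c:9]2[n:7][o:3][c:2](=O)[o:4]2)cc1>>CC(=O)N(C)c1ccc([CH2:6][N:7]=[C:9]=[O:4])cc1.O=[C:2]=[O:3]`. As drawn, from left to right, this step is a loss of carbon dioxide from a dioxazolone to an isocyanate (the Lossen type).

The reactant, `CC(=O)N(C)c1ccc([CH2:6][c:9]2[n:7][o:3][c:2](=O)[o:4]2)cc1`, carries two distinct functions on a benzene ring. One is an amide: its nitrogen bears a methyl group, an acetyl group and the benzene ring. The other, para to that nitrogen, is a methylene carbon, C6, which links the benzene ring to a heterocycle. That heterocycle has five ring atoms, which run C9, N7, O3, C2 and O4, and O4 closes back onto C9. C9 bears the methylene group, and its ring neighbours are N7 and O4. N7 bears no substituent and is bonded to C9 and O3. C2 stands between the two ring oxygens, O3 and O4, and bears a carbonyl oxygen outside the ring, which has no label.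

The right side of the reaction holds two molecules. In the isocyanate, `CC(=O)N(C)c1ccc([CH2:6][N:7]=[C:9]=[O:4])cc1`, C6 is bonded to N7, and N7, C9 and O4 make up the isocyanate chain. The second product, `O=[C:2]=[O:3]`, holds C2, O3 and the unlabelled carbonyl oxygen.

Between these two sides, one bond forms and three break. The new bond C6-N7 joins the methylene carbon to the ring nitrogen. C6-C9 breaks, and the methylene group parts from the ring carbon that bears it in the reactant. N7-O3 breaks and C2-O4 breaks, so the heterocycle is opened at two places, and these two cuts separate C2 and its oxygens from N7, C9 and O4. Two ring bonds remain in place and change in order: C9-O4 rises to a double bond, and O3-C2 rises to a double bond.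

At the reacting atoms, then, C6 bears two hydrogens and the substituted benzene ring. The amide group, para to C6 on that ring, is carried through from reactant to product as drawn.

How far a bond has come means the share that it has made of its change in Wiberg bond order between the path's two ends; energies are electronic, at B3LYP-D3(BJ)/def2-SVP, in the gas phase, counted from the minimum at the reactant end of the path. The barrier comes to 37.1 kcal/mol, the reaction energy to -45.7 kcal/mol. The saddle point in numbers: C6-N7 2.24 Å (bond order 0.12), C6-C9 1.58 Å (bond order 0.80), N7-O3 1.92 Å (bond order 0.36) and C2-O4 2.16 Å (bond order 0.18). 44%: so far, on the mean, the four forming and breaking bonds have come at the saddle point; over 65 steps of the class, computed alike, the median is 45%, and the middle eight tenths run from 44% to 46%: this step lies at the lower edge of that span, within a point of its end. These steps split at their median reaction energy, -46.0 kcal/mol: the more downhill half has its saddle points at a median of 45%, the other half at 46%: within a point of each other: in this class the two halves do not part; this step is of the less downhill half. Three classes computed alike, in the order of their median reaction energies, each with that median and with the median of how far the bonds have come at its saddle points: this step's class, 65 steps: -46.0 kcal/mol, 45%; a ring closure of an alpha-diazoimine to a 1,2,3-triazole, 54 steps: -22.4 kcal/mol, 20%; a [1,5]-sigmatropic hydrogen shift, 508 steps: -3.4 kcal/mol, 49%. In this step's class the bonds have come within one point of the class's median in eight of ten or more of the steps: so much to allow for on a next step of the class.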